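Take the step as drawn, `Clc1ccc(-c2ccc[c:3]([N:2]=[N+:6]=[N-:4])[n:7]2)cc1>>Clc1ccc(-c2ccc[c:3]3[n:2][n:6][n:4][n:7]23)cc1`, and look at what sits on the reacting atoms. C3 is a carbon of the six-membered ring, and it carries the azide chain, bonded through N2 and running on to N6 and N4. The formal plus charge stands on N6 and the formal minus on N4. Beside C3 you find the ring nitrogen N7, and the ring carbon on the other side of N7 bears the chlorophenyl group. The step drawn here, read from left to right, is an azide-tetrazole ring closure. What must change? N7-N4 forms as a new bond, and C3-N2 gains double-bond character. The product, as drawn, has a five-membered ring of four nitrogens and one carbon, fused to the six-membered ring.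

How high is the saddle point between these two structures? And once you vary the kind of energy, the level and the medium, which number do you call the barrier? Let us fix a reference: what follows is electronic energy at ωB97M-V/def2-TZVP on geometries from B3LYP-D3(BJ)/def2-SVP in the gas phase wherever nothing else is named, with each barrier counted from the reactant at its lowest located minimum. Your starting value is a barrier of 19.9 kcal/mol in electronic energy above the reactant at its lowest located minimum at ωB97M-V/def2-TZVP//B3LYP-D3(BJ)/def2-SVP in the gas phase.

Now go through the kinds of energy, one at a time. Zero-point energy is the vibrational energy that a molecule keeps even in its lowest vibrational state. With that term included, you have a barrier of 19.5 kcal/mol in electronic energy with zero-point energy above the reactant at its lowest located minimum at ωB97M-V/def2-TZVP//B3LYP-D3(BJ)/def2-SVP in the gas phase. What about enthalpy? There you find a barrier of 18.8 kcal/mol in enthalpy above the reactant at its lowest located minimum at ωB97M-V/def2-TZVP//B3LYP-D3(BJ)/def2-SVP in the gas phase. Free energy comes next, with a barrier of 20.9 kcal/mol in free energy (harmonic, 1 atm) above the reactant at its lowest located minimum at ωB97M-V/def2-TZVP//B3LYP-D3(BJ)/def2-SVP in the gas phase. Change the treatment of the low modes, and you have a barrier of 20.4 kcal/mol in free energy (low modes after Grimme, 1 atm) above the reactant at its lowest located minimum at ωB97M-V/def2-TZVP//B3LYP-D3(BJ)/def2-SVP in the gas phase. And the standard state? Switching it gives a barrier of 20.9 kcal/mol in free energy (harmonic, 1 M) above the reactant at its lowest located minimum at ωB97M-V/def2-TZVP//B3LYP-D3(BJ)/def2-SVP in the gas phase. With both changes in place, you arrive at a barrier of 20.4 kcal/mol in free energy (low modes after Grimme, 1 M) above the reactant at its lowest located minimum at ωB97M-V/def2-TZVP//B3LYP-D3(BJ)/def2-SVP in the gas phase.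

Now keep the geometries and change the level. Here are the values side by side: the barrier in electronic energy above the reactant at its lowest located minimum in the gas phase, always with the saddle point and the minima on both sides as optimised at B3LYP-D3(BJ)/def2-SVP, comes to 20.8 kcal/mol at B3LYP-D3(BJ)/def2-SVP, 17.6 kcal/mol at B3LYP-D3(BJ)/6-31G(d), 22.1 kcal/mol at M06-2X/6-311+G(d,p), 20.8 kcal/mol at ωB97X-D/6-311+G(d,p) and 19.9 kcal/mol at ωB97M-V/def2-TZVP. Set each against the level of the geometries themselves. Begin with the functional of the geometries: in electronic energy in the gas phase, the change from B3LYP-D3(BJ)/def2-SVP to B3LYP-D3(BJ)/6-31G(d)//B3LYP-D3(BJ)/def2-SVP lowers the barrier, counted from the reactant at its lowest located minimum, by 3.2 kcal/mol. Next, in electronic energy in the gas phase, the change from B3LYP-D3(BJ)/def2-SVP to M06-2X/6-311+G(d,p)//B3LYP-D3(BJ)/def2-SVP raises the barrier, counted from the reactant at its lowest located minimum, by 1.2 kcal/mol. Then, for the third comparison, in electronic energy in the gas phase, the change from B3LYP-D3(BJ)/def2-SVP to ωB97X-D/6-311+G(d,p)//B3LYP-D3(BJ)/def2-SVP moves the barrier, counted from the reactant at its lowest located minimum, by 0.1 kcal/mol, which counts as about the same.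

What happens when you surround the molecule with a continuum? Going from the gas phase to a conductor-like polarizable continuum model of toluene at B3LYP-D3(BJ)/def2-SVP, in electronic energy, moves the barrier, counted from the reactant at its lowest located minimum, by 0.6 kcal/mol, which counts as about the same. With the second model of that solvent, going from the gas phase to the SMD (solvation model based on density) continuum model of toluene at B3LYP-D3(BJ)/def2-SVP, in electronic energy, lowers the barrier, counted from the reactant at its lowest located minimum, by 1.2 kcal/mol. Turn to the other solvent, and going from the gas phase to a conductor-like polarizable continuum model of acetonitrile at B3LYP-D3(BJ)/def2-SVP, in electronic energy, lowers the barrier, counted from the reactant at its lowest located minimum, by 1.3 kcal/mol. There, too, a second model is on hand: going from the gas phase to the SMD (solvation model based on density) continuum model of acetonitrile at B3LYP-D3(BJ)/def2-SVP, in electronic energy, lowers the barrier, counted from the reactant at its lowest located minimum, by 2.0 kcal/mol.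

So where does the step lead? The closure has a reaction energy of -2.6 kcal/mol in electronic energy between the minima at the two ends of the path at ωB97M-V/def2-TZVP//B3LYP-D3(BJ)/def2-SVP in the gas phase. It also has a reaction energy of 3.3 kcal/mol in electronic energy between the minima at the two ends of the path at B3LYP-D3(BJ)/def2-SVP in the gas phase.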